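In `C[S@:3]([CH2:5][CH3:1])=[N:6]S(=O)(=O)C(F)F>>[CH2:1]=[CH2:5].C[S:3][NH:6]S(=O)(=O)C(F)F`, H1-N6 forms, while H1-C1 and C5-S3 break. The reactant is a sulfilimine with a stereocentre at S3 as drawn. S3 carries three substituents: a methyl group, an ethyl group and N6, which it holds by a drawn double bond. The ethyl group is attached to S3 through its methylene carbon C5, which bears two hydrogens. Its terminal carbon C1 is a methyl carbon, and H1 is one of the three hydrogens on C1. N6 bears no hydrogen in the reactant. Its other neighbour is the sulfur of a sulfonyl group, which has two oxygens and a difluoromethyl group on it. The reaction gives two molecules. One is ethene, made of C1 and C5 alone, in which C1-C5 rises to a double bond. The other is a sulfenamide, in which S3 has one carbon left, that of the methyl group, and N6 now bears the former H1. The bond drawn between S3 and N6 is single in this product. The numbers of 40 reactions of our own computing, each, as drawn, a syn elimination of a sulfilimine over five centres, the nitrogen taking the beta hydrogen, giving an alkene and a sulfenamide, stand together on a card (a summary in numbers, counted over reactions of one class) of this reaction's class; all of them start from an N-acylsulfilimine with an ethyl group or a tert-butyl group on sulfur, or an N-sulfonylsulfilimine with an ethyl group or a tert-butyl group on sulfur. Measured from the minimum at the reactant end of the path, every barrier here is an electronic energy at ωB97M-V/def2-TZVP//B3LYP-D3(BJ)/def2-SVP in the gas phase. The barriers on the card centre on a median of 33.9 kcal/mol and, for eight of ten, stay between 30.0 kcal/mol and 35.7 kcal/mol. As an estimate for a member left out, the median of the others has a mean absolute error of 1.7 kcal/mol; for 70% of the members it lies within two kcal/mol. For this reaction the estimate, the median of the other members, is 33.7 kcal/mol. Computed, this reaction's barrier comes to 35.7 kcal/mol. Among the card's barriers this one lies at the upper edge of the span that holds eight of ten, within 0.1 kcal/mol of that end. Estimate and calculation lie 2.0 kcal/mol apart, the estimate too low; on the mean the card errs by 1.7 kcal/mol, so this miss is about as large. At the saddle point, for H1-N6 eight of ten of the card's reactions have 1.40 Å to 1.47 Å, the card estimates 1.43 Å, and the calculation gives 1.41 Å; for H1-C1 eight of ten of the card's reactions have 1.25 Å to 1.30 Å, the card estimates 1.28 Å, and the calculation gives 1.30 Å; for C5-S3 eight of ten of the card's reactions have 2.39 Å to 2.55 Å, the card estimates 2.41 Å, and the calculation gives 2.44 Å.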